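In the reactant `CO[C:9](=O)[CH-:5][N+:3](C)(C)[CH2:7][C:8](C(F)(F)F)=[CH2:1]`, C5 carries one hydrogen and a formal negative charge, and it stands between the ester carbon C9 and the nitrogen N3. C9 itself bears the carbonyl oxygen and the methoxy group. Besides C5, N3 holds two methyl groups and the methylene carbon C7, and it carries a formal positive charge. C7 is joined to C8, and C8 bears the trifluoromethyl group and a double bond to the methylene end C1.

The product side is `CO[C:9](=O)[C@@H:5]([CH2:1][C:8](C(F)(F)F)=[CH2:7])[N:3](C)C`. The two sides hold the same atoms. There C5 holds the ester group, N3 and C1, and N3 is left with C5 and its two methyl groups, with both formal charges gone. The trifluoromethyl group stays on C8, whose double bond now runs to C7. Read against each other, the two sides show that C1-C5 forms and C7-N3 breaks. In the same step, C8-C7 rises to a double bond and C1-C8 drops to a single bond.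

As drawn, from left to right, this step is a [2,3]-sigmatropic rearrangement of an allylic sulfonium or ammonium ylide.

The atoms to watch along the path are C5 and C1 on the forming side, N3 and C7 on the breaking side. Bond orders are Wiberg bond orders in the IAO basis. Here the level is B3LYP-D3(BJ)/def2-SVP in the gas phase, energies are told in electronic energy and a barrier is measured from the minimum at the reactant end of the path, save where something else is named. Start with the gap between C1 and C5 and the bond between C7 and N3. Once 1% of the stretch of the path in which the bonds change lies behind, the electronic energy at B3LYP-D3(BJ)/def2-SVP in the gas phase has come to 1.1 kcal/mol above the minimum at the reactant end of the path; C1-C5 measures 2.99 Å (bond order 0.05), C7-N3 measures 1.63 Å (0.80).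

Where does the transition state lie? 14% of the stretch of the path in which the bonds change lies before the transition state. The calculation finds a 1.8 kcal/mol barrier at B3LYP-D3(BJ)/def2-SVP in the gas phase, in electronic energy, above the minimum at the reactant end of the path. Beside it stands a 6.9 kcal/mol barrier at ωB97M-V/def2-TZVP//B3LYP-D3(BJ)/def2-SVP in the gas phase, in electronic energy, above the minimum at the reactant end of the path.

How far have the two bonds changed in bond order at the saddle point? The two forming and breaking bonds have made 19% of their change in bond order at the transition state, on average: by that measure (under 40% early, over 60% late) it is early; where it lies on the way, in per cent of the stretch, is another measure.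

Which of the two has come further at the transition state? At the transition state, C1-C5 is less advanced than C7-N3.

Do C1-C5 and C7-N3 change together, or one after the other? Along the path C7-N3 changes before C1-C5.

How far along the stretch has each of them made half of its change? C7-N3 has made half of its change by 24% of the stretch of the path in which the bonds change, and C1-C5 has made half of its change by 60% of that stretch.

Return to C7-N3 and C1-C5. Once 25% of the stretch of the path in which the bonds change lies behind, the electronic energy at B3LYP-D3(BJ)/def2-SVP in the gas phase has come to 0.6 kcal/mol above the minimum at the reactant end of the path; C1-C5 measures 2.78 Å (bond order 0.17), C7-N3 measures 2.04 Å (0.42). The path goes on beyond the point at 25% of that stretch: the energy there is still 43.1 kcal/mol above the minimum at the product end of the path. The step has a reaction energy of -42.5 kcal/mol at B3LYP-D3(BJ)/def2-SVP in the gas phase, in electronic energy, between the minima at the two ends of the path.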